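`CC(C)[S@@:4](=O)[O:3][C:1](C)(C)[C:8]#[CH:7]>>CC(C)[S@:4](=O)([CH:7]=[C:8]=[C:1](C)C)=[O:3]`

`C[C:1](C)([C:8]#[CH:7])[O:3][S@@:4](=O)C(F)(F)F>>C[C:1](C)=[C:8]=[CH:7][S@:4](=O)(C(F)(F)F)=[O:3]`

As drawn, from left to right, either reaction is a [2,3] rearrangement of a propargyl sulfinate to an allenyl sulfone.

The single change between the two structures is the group on S4: an isopropyl group in the isopropyl member, a trifluoromethyl group in the trifluoromethyl member. The rest of the drawing is identical. Each starting material is a propargyl sulfinate. C1 carries two methyl groups, the alkyne carbon C8 and the oxygen O3; C7 is the terminal alkyne carbon with its hydrogen; O3 links C1 to S4, which also holds a second oxygen. In both reactions the C7-S4 bond forms and the C1-O3 bond breaks. The C7-C8 triple bond becomes a double bond, C8-C1 rises to a double bond, and O3-S4 rises to a double bond. At the transition state the reacting atoms C1, C8, C7, S4 and O3 form a ring of five atoms. The changed group therefore sits directly on an atom that gains a bond, and none of its own bonds is among those that change. Each product is an allenyl sulfone: C7, C8 and C1 make up the allene, with the two methyl groups on C1, and S4 hangs on C7 with two oxygens and its group.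

Gaps of 1.0 kcal/mol or less are left uncalled; no structure is optimised anew for the other kind of energy: geometries and harmonic frequencies are those of B3LYP-D3(BJ)/def2-SVP; the barriers are told at B3LYP-D3(BJ)/def2-SVP, in the gas phase, all of them; the zero of both barriers is the reactant at its lowest located minimum; 298.15 K and 1 atm, ideal gas, are the conditions of the free energies.

In electronic energy the calculation gives 30.3 kcal/mol for the isopropyl member and 29.1 kcal/mol for the trifluoromethyl member: the two lie 1.2 kcal/mol apart, and the trifluoromethyl member has the lower barrier.

In free energy the barrier is 29.8 kcal/mol for the isopropyl member and 28.5 kcal/mol for the trifluoromethyl member; between the two lies a gap of 1.3 kcal/mol, the trifluoromethyl member being the lower.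

Going from electronic energy to free energy, the barrier of the isopropyl member moves by -0.5 kcal/mol, that of the trifluoromethyl member by -0.6 kcal/mol: the gap (the trifluoromethyl member's barrier less the isopropyl member's) goes from -1.2 kcal/mol to -1.3 kcal/mol and so moves by 0.1 kcal/mol.

Over 39 counted pairs, made of 33 reactions of this class, a barrier's move has a median size of 1.1 kcal/mol, a gap's move one of 0.5 kcal/mol, and eight of ten gaps move by no more than 1.6 kcal/mol; where the gap is called in electronic energy, in 13 pairs, the order holds in free energy in 10, turns in none and is too close to call in 3; this pair is among those counted.

With a further pair of the class in view, the gap in electronic energy stands for the gap in free energy, give or take 1.6 kcal/mol in eight cases of ten; the barriers themselves move at least twice as far: 1.1 kcal/mol in the median against 0.5 kcal/mol; these numbers leave aside how near the harmonic treatment comes to the truth.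

For this pair the gap's move is 0.1 kcal/mol: within the 1.6 kcal/mol of eight in ten; the order of the two holds, with the trifluoromethyl member the lower in electronic energy as in free energy.

How often such an estimate holds was counted on some computed cases of the class; for further cases it may hold less often.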